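`C[C:5](=O)[O:8]/[CH:7]=[C:3](/CC#N)[C:4](C)=[O:6]>>C[C:5](=O)[O:6]/[C:4](C)=[C:3](/CC#N)[CH:7]=[O:8]`

`CC(C)(C)/[C:3](=[CH:7]/[O:8][C:5](C)=O)[C:4](C)=[O:6]>>CC(C)(C)/[C:3]([CH:7]=[O:8])=[C:4](\C)[O:6][C:5](C)=O`

The two reactions drawn here belong to one class: read from left to right, each is a 1,5-shift of an acyl group between the two oxygens of an enol ester of a 1,3-dicarbonyl compound.

One change only between the two: the group on C3, a cyano group on a methylene carbon in the cyanomethyl member, a quaternary carbon with three methyl groups in the tert-butyl member. The rest of the drawing is shared. Each reactant is an enol ester. Acetyl carbon C5 carries its own carbonyl oxygen and a methyl group and is bonded to O8; O8 sits on C7, a carbon with one hydrogen, double-bonded to C3; C3 also holds C4, a ketone carbon with a methyl group and the carbonyl oxygen O6. Same bond changes in both members: O6-C5 forms and O8-C5 breaks, so the acetyl group ends on the ketone oxygen. Along the chain between the two oxygens, C3-C7 drops to a single bond, C4-C3 rises to a double bond, C7-O8 rises to a double bond and O6-C4 drops to a single bond. The varied group sits on C3, the middle atom of the chain O6, C4, C3, C7, O8. C3 neither gains nor loses a bond partner; O6 and O8, which do, stand two bonds from it. Each product is again an enol ester: acetyl on O6, O6 on C4, C4 double-bonded to C3, and C7 with O8 now an aldehyde group on C3.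

All barriers here are electronic energies from one level, B3LYP-D3(BJ)/def2-SVP; a barrier means, for both members, the height above the reactant at its lowest located minimum; no structure is optimised anew in the solvent model: the geometries are the gas-phase ones; gaps of 1.0 kcal/mol or less are left uncalled.

The cyanomethyl member's barrier stands at 18.0 kcal/mol and the tert-butyl member's at 20.0 kcal/mol in the gas phase, a gap of 2.0 kcal/mol with the cyanomethyl member as the lower.

In a conductor-like polarizable continuum model of toluene, the cyanomethyl member has a barrier of 18.0 kcal/mol and the tert-butyl member one of 19.8 kcal/mol: the two lie 1.8 kcal/mol apart, and the cyanomethyl member has the lower barrier.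

Between the gas phase and the conductor-like model of toluene the two barriers move by 0.0 kcal/mol (the cyanomethyl member) and -0.2 kcal/mol (the tert-butyl member); with its sign, as the tert-butyl member's barrier less the cyanomethyl member's, the gap reads +2.0 kcal/mol and then +1.8 kcal/mol: a move of 0.2 kcal/mol.

Among 311 counted pairs that 235 reactions of the class form, 0.3 kcal/mol is the median size of a barrier's move and 0.2 kcal/mol that of a gap's; eight of ten gaps move by 0.5 kcal/mol or less; where the gap is called in the gas phase, in 175 pairs, the order holds in the conductor-like model of toluene in 158, turns in none and is too close to call in 17; this pair is one of those counted.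

Should a further pair of this class come up, the gap in the gas phase stands for the gap in the conductor-like model of toluene, give or take 0.5 kcal/mol in eight cases of ten; a barrier by itself moves by 0.3 kcal/mol in the median, more than a gap (0.2 kcal/mol) but less than twice as far; these numbers are on the change of medium alone, not on how true the continuum model is.

With 0.2 kcal/mol, the move of this pair's gap lies within the allowance of 0.5 kcal/mol; the cyanomethyl member has the lower barrier in the gas phase and in the conductor-like model of toluene alike: the order holds.

How often such an estimate holds was counted on some computed cases of the class; for further cases it may hold less often.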